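Let us put the two molecules on the board: `CC/[CH:4]=[N+:5](/C)[O-:7]` and `CCOC[C:1]#[CH:9]`. On the three-atom side, C4 carries an ethyl group and one hydrogen, N5 carries a methyl group and the formal positive charge, and O7 carries the formal negative charge and nothing else. On the other side, C1 carries the ethoxymethyl arm, C9 carries one hydrogen, and a triple bond joins the two. We are looking at a chain of three atoms, C4, N5 and O7, whose ends can close onto the two ends of that triple bond. Each way of doing so gives a product with a five-membered ring.

There are two ways to line the molecules up, and we name each by the partner that the substituted carbon C1 meets. Here is the substituted carbon at carbon path: `CC/[CH:4]=[N+:5](/C)[O-:7].CCOC[C:1]#[CH:9]>>CCOC[C:1]1=[CH:9][O:7][N:5](C)[C@@H:4]1CC`. C4-C1 forms and O7-C9 forms, and the ethoxymethyl arm stands on the ring carbon joined to C4. Here is the substituted carbon at oxygen path: `CC/[CH:4]=[N+:5](/C)[O-:7].CCOC[C:1]#[CH:9]>>CCOC[C:1]1=[CH:9][C@H:4](CC)[N:5](C)[O:7]1`. C4-C9 forms and O7-C1 forms, and the arm stands on the ring carbon joined to O7. On both paths C4-N5 drops to a single bond and the triple bond C1-C9 becomes a double bond in the ring.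

Which pairing would one back from the drawing alone? The forecaster reasoned that the ethyl group would make C4 the encumbered end and that O7 would be the bare end. It reasoned that the plain terminal carbon C9 should meet C4 and that the substituted carbon C1 should meet O7. The forecaster argued that the largest occupied-orbital coefficient of the chain would lie on O7 and that the largest coefficient of the alkyne in the orbital that mattered would lie on C9. The forecaster mistakenly judged that this orbital match should favour the same pairing, though matching those largest coefficients would join O7 to C9, the opposite pairing. It thought that the ethoxymethyl arm would be too weak a perturbation to invert that supposed preference. The forecaster expected that the substituted carbon at oxygen path would have the lower barrier.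

The setting, unless another is named: electronic energy, ωB97M-V/def2-TZVP//B3LYP-D3(BJ)/def2-SVP, the gas phase, with a barrier measured from the separated molecules. Now the barriers themselves. The blind forecast that the substituted carbon at oxygen path would have the lower barrier does not hold: the barrier in electronic energy above the separated molecules at ωB97M-V/def2-TZVP//B3LYP-D3(BJ)/def2-SVP in the gas phase on the substituted carbon at oxygen path, 13.6 kcal/mol, and that on the substituted carbon at carbon path, 13.6 kcal/mol, are about the same.

We go to the saddle points, where the reacting atoms form a ring of five atoms on each path. Taking the path that joins C4 to C1, the optimised structure has lengths of 2.21 Å for C4-C1 and 2.10 Å for O7-C9 at the transition state of the substituted carbon at carbon path. By bond order is meant the Wiberg bond order in the IAO basis, at B3LYP-D3(BJ)/def2-SVP. On average the two forming bonds stand at 31% of their change in bond order at the transition state of the substituted carbon at carbon path. Turning to the path that joins C4 to C9, we find lengths of 2.16 Å for C4-C9 and 2.19 Å for O7-C1 at the transition state of the substituted carbon at oxygen path. On average the two forming bonds stand at 30% of their change in bond order.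

Where does that leave the two barriers? Side by side, the barrier in electronic energy above the separated molecules at ωB97M-V/def2-TZVP//B3LYP-D3(BJ)/def2-SVP in the gas phase of the substituted carbon at carbon path and that of the substituted carbon at oxygen path lie 0.0 kcal/mol apart, which counts as about the same. The substituted carbon at oxygen path and the substituted carbon at carbon path lie too close to name a winner.

What sets the two saddle points apart? We take the balance between the two forming bonds. The synchronicity at the transition state of the substituted carbon at carbon path, 0.97, is larger than that at the transition state of the substituted carbon at oxygen path, 0.85. At the transition state of the substituted carbon at carbon path, C4-C1 and O7-C9 are about equally far along. Next we ask where each saddle point stands along its path. The transition state is early in both paths.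

We look at the two products, isomers with the arm on different ring carbons. The reaction energy in electronic energy between the separate, relaxed molecules of the two sides at ωB97M-V/def2-TZVP//B3LYP-D3(BJ)/def2-SVP in the gas phase on the substituted carbon at oxygen path, -50.7 kcal/mol, and that on the substituted carbon at carbon path, -50.7 kcal/mol, are about the same. One further pair of barriers remains to put on the board. The barrier in electronic energy above the separated molecules at B3LYP-D3(BJ)/def2-SVP in the gas phase on the substituted carbon at oxygen path, 8.2 kcal/mol, and that on the substituted carbon at carbon path, 8.4 kcal/mol, are about the same.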